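In `CC(C)(C)c1cc[c:8]([O:1][C:9](C)=[S:4])cc1` the ring carbon C8 carries O1, O1 is joined to C9, and C9 bears a methyl group and a double bond to S4. A tert-butyl group stands on the ring carbon opposite C8. The product is `CC(C)(C)c1cc[c:8]([S:4][C:9](C)=[O:1])cc1`, where C8 carries S4 and C9 bears the same methyl group and a double bond to O1. As drawn, from left to right, this step is a 1,3 shift of an aryl group from oxygen to sulfur in O-aryl thiono compounds. Between the two drawings C8-S4 forms and C8-O1 breaks, while O1-C9 rises to a double bond and C9-S4 drops to a single bond. The tert-butyl group and the methyl group keep their places. How high is the saddle point that connects these two structures? From which starting point is that height counted, and what happens to the number when the level of theory changes? Where does the step end?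

An energy needs a convention: what follows is electronic energy at ωB97M-V/def2-TZVP on geometries from B3LYP-D3(BJ)/def2-SVP in the gas phase, with each barrier counted from the reactant at its lowest located minimum, wherever nothing else is named. The step faces a barrier that comes to 44.6 kcal/mol above the reactant at its lowest located minimum, in electronic energy at ωB97M-V/def2-TZVP//B3LYP-D3(BJ)/def2-SVP in the gas phase. The path has a minimum of its own at the reactant end, and that minimum offers a separate starting point. The step then shows a barrier that comes to 44.6 kcal/mol above the minimum at the reactant end of the path, in electronic energy at ωB97M-V/def2-TZVP//B3LYP-D3(BJ)/def2-SVP in the gas phase.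

The next question concerns the level of theory, with the geometries held fixed. Level after level on the same structures (the saddle point and the minima on both sides, from B3LYP-D3(BJ)/def2-SVP), the barrier in electronic energy above the reactant at its lowest located minimum in the gas phase reads 42.5 kcal/mol at B3LYP-D3(BJ)/def2-SVP, 40.5 kcal/mol at B3LYP-D3(BJ)/def2-TZVP, 45.0 kcal/mol at ωB97X-D/def2-TZVP and 44.6 kcal/mol at ωB97M-V/def2-TZVP. Each figure can be set against the level that supplied the geometries. From B3LYP-D3(BJ)/def2-SVP to B3LYP-D3(BJ)/def2-TZVP//B3LYP-D3(BJ)/def2-SVP the barrier, counted from the reactant at its lowest located minimum, falls by 2.0 kcal/mol; both barriers are in electronic energy in the gas phase. A second comparison starts from the same level: from B3LYP-D3(BJ)/def2-SVP to ωB97X-D/def2-TZVP//B3LYP-D3(BJ)/def2-SVP the barrier, counted from the reactant at its lowest located minimum, rises by 2.5 kcal/mol; both barriers are in electronic energy in the gas phase.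

There remains the product end of the path, with S4 on the ring and O1 doubly bonded to C9. The step has a reaction energy that comes to -11.0 kcal/mol between the minima at the two ends of the path, in electronic energy at B3LYP-D3(BJ)/def2-SVP in the gas phase. The calculation also finds a reaction energy that comes to -12.1 kcal/mol between the minima at the two ends of the path, in electronic energy at ωB97M-V/def2-TZVP//B3LYP-D3(BJ)/def2-SVP in the gas phase.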